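The question is how high the barrier of this step stands, and how the number changes with the starting point of the count, with the level and with the medium. As drawn, `C[C:11]1=[CH:4][CH2:3][CH:10]=[C:6](c2ccc([N+](=O)[O-])cc2)[CH2:5]1>>C[c:11]1[cH:4][cH:3][cH:10][c:6](-c2ccc([N+](=O)[O-])cc2)[cH:5]1.[H][H]` has H3 on C3 and H5 on C5, the two saturated carbons of a six-membered ring. C5 stands next to C11, which carries the methyl group, and next to C6, which carries the para-nitrophenyl group. C3 stands next to C4 and C10, and these two carry hydrogen alone. So both substituents flank one reacting carbon, and neither stands on a reacting carbon. H3-C3 and C5-H5 break, and H3-H5 forms.

As drawn, from left to right, this step is a loss of dihydrogen from a cyclohexa-1,4-diene to an arene.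

From these structures one would expect both hydrogens to leave in one concerted motion. The forecaster reasoned, mistakenly, that the two carbon-hydrogen bonds were strong; being doubly allylic, they are weak for carbon-hydrogen bonds. It expected them to stretch considerably before the ring gained much from its new sextet. The forecaster thought the forming hydrogen-hydrogen bond would compensate for some of that cost. The forecaster judged that the methyl group would do little. The para-nitrophenyl group might ease the climb through polarization of the forming ring. For the whole step the forecaster reasoned that the new arene ring would be offset by the exchange of two carbon-hydrogen bonds for one hydrogen-hydrogen bond. It expected the balance to fall downhill, and it thought the biaryl conjugation would add to that.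

The height now needs a starting point. Barriers are counted from the reactant at its lowest located minimum; unless something else is named they are given in electronic energy, in the gas phase, at ωB97M-V/def2-TZVP//B3LYP-D3(BJ)/def2-SVP. The calculation gives a 50.1 kcal/mol barrier in electronic energy above the reactant at its lowest located minimum at ωB97M-V/def2-TZVP//B3LYP-D3(BJ)/def2-SVP in the gas phase. The blind forecast of 42.0 kcal/mol for the barrier in electronic energy above the reactant at its lowest located minimum at ωB97M-V/def2-TZVP//B3LYP-D3(BJ)/def2-SVP in the gas phase came out 8.1 kcal/mol too low.

The count can start elsewhere as well. The minimum at the reactant end of the path is a starting point of its own. Counting from there brings a 50.0 kcal/mol barrier in electronic energy above the minimum at the reactant end of the path at ωB97M-V/def2-TZVP//B3LYP-D3(BJ)/def2-SVP in the gas phase.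

Next comes the level. On the geometries optimised at B3LYP-D3(BJ)/def2-SVP, the saddle point's and those of the minima on both sides, the barrier in electronic energy above the reactant at its lowest located minimum in the gas phase comes to 46.4 kcal/mol at B3LYP-D3(BJ)/def2-SVP, 46.7 kcal/mol at B3LYP-D3(BJ)/def2-TZVP, 50.9 kcal/mol at M06-2X/6-311+G(d,p), 46.3 kcal/mol at PBE0-D3(BJ)/def2-TZVP and 50.1 kcal/mol at ωB97M-V/def2-TZVP. Three shifts put these levels against the level of the geometries. First, going from B3LYP-D3(BJ)/def2-SVP to B3LYP-D3(BJ)/def2-TZVP//B3LYP-D3(BJ)/def2-SVP, in electronic energy in the gas phase, moves the barrier, counted from the reactant at its lowest located minimum, by 0.3 kcal/mol, which counts as about the same. Then, going from B3LYP-D3(BJ)/def2-SVP to PBE0-D3(BJ)/def2-TZVP//B3LYP-D3(BJ)/def2-SVP, in electronic energy in the gas phase, moves the barrier, counted from the reactant at its lowest located minimum, by 0.1 kcal/mol, which counts as about the same. In the same way, going from B3LYP-D3(BJ)/def2-SVP to M06-2X/6-311+G(d,p)//B3LYP-D3(BJ)/def2-SVP, in electronic energy in the gas phase, raises the barrier, counted from the reactant at its lowest located minimum, by 4.5 kcal/mol.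

The medium is the last thing varied. Going from the gas phase to a conductor-like polarizable continuum model of acetonitrile at B3LYP-D3(BJ)/def2-SVP, in electronic energy, moves the barrier, counted from the reactant at its lowest located minimum, by 0.3 kcal/mol, which counts as about the same, and going from the gas phase to the SMD (solvation model based on density) continuum model of acetonitrile at B3LYP-D3(BJ)/def2-SVP, in electronic energy, moves the barrier, counted from the reactant at its lowest located minimum, by 0.0 kcal/mol, which counts as about the same. Next, going from the gas phase to a conductor-like polarizable continuum model of toluene at B3LYP-D3(BJ)/def2-SVP, in electronic energy, moves the barrier, counted from the reactant at its lowest located minimum, by 0.1 kcal/mol, which counts as about the same, and going from the gas phase to the SMD (solvation model based on density) continuum model of toluene at B3LYP-D3(BJ)/def2-SVP, in electronic energy, moves the barrier, counted from the reactant at its lowest located minimum, by 0.1 kcal/mol, which counts as about the same.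

Where the step leads comes at the end. Concerning the energy of the whole step, the blind forecast of -6.0 kcal/mol for the reaction energy in electronic energy between the separate, relaxed molecules of the two sides at ωB97M-V/def2-TZVP//B3LYP-D3(BJ)/def2-SVP in the gas phase came out 8.2 kcal/mol too low. The step has a reaction energy of 2.2 kcal/mol in electronic energy between the separate, relaxed molecules of the two sides at ωB97M-V/def2-TZVP//B3LYP-D3(BJ)/def2-SVP in the gas phase. The path shows a reaction energy of 0.7 kcal/mol in electronic energy between the minima at the two ends of the path at ωB97M-V/def2-TZVP//B3LYP-D3(BJ)/def2-SVP in the gas phase. The path also carries a reaction energy of -1.4 kcal/mol in electronic energy between the minima at the two ends of the path at B3LYP-D3(BJ)/def2-SVP in the gas phase.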